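What can be read off the drawings before any energy is known? In `Br[C:9]([CH:8]=[CH2:7])=[CH2:4]` the bromine sits on C9, an inner carbon, and the two ends C7 and C4 are plain methylene groups. In `COC(=O)[C:6](Cl)=[CH2:2]` C6 bears both the chlorine and the ester group, and C2 is a methylene end. The new bonds are C7-C6 and C4-C2. C8-C9 rises to a double bond while C7-C8, C4-C9 and C2-C6 drop to single bonds, and the product `COC(=O)[C@:6]1(Cl)[CH2:7][CH:8]=[C:9](Br)[CH2:4][CH2:2]1` is a cyclohexene with the bromine on its double bond. At the transition state the reacting atoms make a ring of six, in the exo arrangement, with the ester carbonyl group s-cis to the reacting C2-C6 double bond.

How high should the climb be? The forecaster reasoned that the ester group on the alkene partner would ease the addition. It thought that the chlorine on C6, a carbon that ends up with four substituents, would add to the barrier of a simple acrylate. The forecaster expected a large release of energy, since it reasoned that two pi bonds are traded for two sigma bonds in an unstressed ring.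

A number needs its convention stated, and here it is: unless something else is named, an energy here is an electronic energy at ωB97M-V/def2-TZVP on geometries from B3LYP-D3(BJ)/def2-SVP in the gas phase, and a barrier is counted from the separated molecules. For this saddle point the calculation gives a barrier in electronic energy above the separated molecules at ωB97M-V/def2-TZVP//B3LYP-D3(BJ)/def2-SVP in the gas phase that comes to 17.4 kcal/mol. On the height: the blind forecast of 18.0 kcal/mol for the barrier in electronic energy above the separated molecules at ωB97M-V/def2-TZVP//B3LYP-D3(BJ)/def2-SVP in the gas phase was 0.6 kcal/mol too high, which counts as a hit. What lies at the far end of the path? The ring product brings a reaction energy in electronic energy between the separate, relaxed molecules of the two sides at ωB97M-V/def2-TZVP//B3LYP-D3(BJ)/def2-SVP in the gas phase that comes to -50.2 kcal/mol. The blind forecast of -40.0 kcal/mol for the reaction energy in electronic energy between the separate, relaxed molecules of the two sides at ωB97M-V/def2-TZVP//B3LYP-D3(BJ)/def2-SVP in the gas phase was 10.2 kcal/mol too high.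

From where else can one count? The two partners form a complex, and from that starting point the same saddle point has a barrier in electronic energy above the complex of the two partners at ωB97M-V/def2-TZVP//B3LYP-D3(BJ)/def2-SVP in the gas phase that comes to 20.1 kcal/mol. At the level of the geometries, counted from the complex of the two partners the barrier in electronic energy at B3LYP-D3(BJ)/def2-SVP in the gas phase is 4.4 kcal/mol higher than counted from the separated molecules. Keep basis-set superposition in mind: with a double-zeta basis, partners that sit close use each other's basis functions, so the complex and the saddle point both come out a few kcal/mol too low relative to the separated molecules.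

What do other levels make of the same geometries? Side by side, on the geometries optimised at B3LYP-D3(BJ)/def2-SVP, the saddle point's and those of the minima on both sides, the barrier in electronic energy above the separated molecules in the gas phase comes to 9.9 kcal/mol at B3LYP-D3(BJ)/def2-SVP, 19.6 kcal/mol at B3LYP/6-31G(d), 13.7 kcal/mol at B3LYP-D3(BJ)/def2-TZVP, 13.3 kcal/mol at M06-2X/6-31G(d) and 17.4 kcal/mol at ωB97M-V/def2-TZVP. And the medium? For the one solvent, going from the gas phase to the SMD (solvation model based on density) continuum model of acetonitrile at B3LYP-D3(BJ)/def2-SVP, in electronic energy, moves the barrier, counted from the separated molecules, by 0.8 kcal/mol, which counts as about the same. For the other, going from the gas phase to the SMD (solvation model based on density) continuum model of toluene at B3LYP-D3(BJ)/def2-SVP, in electronic energy, moves the barrier, counted from the separated molecules, by 0.5 kcal/mol, which counts as about the same.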